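Student: In `C1C[N+:6]([O-:4])=[CH:2]C1.[CH2:5]=[O:7]>>C1C[N:6]2[O:4][CH2:5][O:7][C@H:2]2C1`, which bonds have to be made and broken?

Tutor: C2-O7 and O4-C5 are the new bonds, and C2-N6 and O7-C5 each drop to a single bond. The step drawn here, read from left to right, is a 1,3-dipolar cycloaddition of a nitrone to a carbonyl group. On the left stands `[O-:4][N+:6]1=[CH:2]CCC1`, a five-membered ring in which N6 carries a formal positive charge, is double-bonded to C2 and bears O4 with a formal negative charge. Beside it stands `[CH2:5]=[O:7]`, formaldehyde, whose carbon C5 carries two hydrogens and is double-bonded to O7. On the right stands `C1C[C@@H:2]2[O:7][CH2:5][O:4][N:6]2C1`, one neutral molecule of two five-membered rings that share C2-N6. The new ring runs through N6, O4, C5, O7 and C2. The formal charges on N6 and O4 are gone. C2 now bears N6, O7, a ring carbon and one hydrogen, and is drawn as a stereocentre; C5 is a methylene group between O4 and O7.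

By reaction energy is meant the difference between the separate, relaxed molecules of the two sides; electronic energies in the gas phase are used throughout; one set of geometries, optimised at B3LYP-D3(BJ)/def2-SVP, serves both levels. For this step the calculation gives a reaction energy of -17.1 kcal/mol at B3LYP/def2-SVP and of -21.2 kcal/mol at B3LYP-D3(BJ)/def2-SVP: the reaction energy shifts by -4.1 kcal/mol. Within the class, over 36 counted steps, the shift has a median of -6.6 kcal/mol, eight of ten from -7.4 kcal/mol to -5.2 kcal/mol; among those counted, this step lies over that span. For a further step of this class, the reaction energy at B3LYP-D3(BJ)/def2-SVP is estimated as the one at B3LYP/def2-SVP less 6.6 kcal/mol, usually to within 1.4 kcal/mol (how far that span reaches from its median); it is the shift's spread that the margin measures: how near either level comes to the true value is another matter. Worked on this step, -17.1 kcal/mol less 6.6 kcal/mol makes -23.7 kcal/mol, against -21.2 kcal/mol at B3LYP-D3(BJ)/def2-SVP; the two values lie 2.5 kcal/mol apart, outside the margin.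

How often such an estimate holds was counted on some computed cases of the class; for further cases it may hold less often.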